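The question is which bonds change in the step `[BH3-:6][NH3+:4].FC[CH:8]=[O:1]>>[BH2:6][NH2:4].FC[CH2:8][OH:1]` and how this step stands within its class. In ammonia borane, `[BH3-:6][NH3+:4]`, B6 carries three hydrogens, H6 among them, and N4 carries three hydrogens, H4 among them; B6 bears a formal negative charge and N4 a formal positive charge. In fluoroacetaldehyde, `[O:1]=[CH:8]CF`, C8 carries one hydrogen, the doubly bonded O1 and a fluoromethyl group. The step drawn here, read from left to right, is a transfer of two hydrogens from an amine borane to a carbonyl group. H4 passes from N4 to O1, and H6 passes from B6 to C8. H4-O1 and H6-C8 are the new bonds on the product side. H4-N4 and B6-H6 are gone. C8-O1 drops to a single bond. The products are aminoborane, `[BH2:6][NH2:4]`, with two hydrogens each on B6 and N4 and both atoms uncharged as drawn, and the alcohol `[OH:1][CH2:8]CF`, where O1 is a hydroxyl oxygen and C8 carries two hydrogens beside the fluoromethyl group. One set of geometries, optimised at B3LYP-D3(BJ)/def2-SVP, serves both levels; a reaction energy is the difference between the separate, relaxed molecules of the two sides; electronic energies in the gas phase are used throughout. This step's reaction energy is -30.5 kcal/mol at M06-2X/def2-TZVP and -28.0 kcal/mol at ωB97M-V/def2-TZVP; the shift is +2.5 kcal/mol. Within the class, over 296 counted steps, the median shift is +2.3 kcal/mol and eight of ten fall between +2.0 kcal/mol and +2.7 kcal/mol; among those counted, this step lies inside that span. For a further step of this class, the reaction energy at ωB97M-V/def2-TZVP is estimated as the one at M06-2X/def2-TZVP plus 2.3 kcal/mol, give or take 0.4 kcal/mol (how far the span above reaches from its median); the margin is on the shift between the two levels alone, not on how accurate either level is. For this step the rule yields -30.5 kcal/mol plus 2.3 kcal/mol, that is -28.2 kcal/mol; the calculation at ωB97M-V/def2-TZVP has -28.0 kcal/mol, 0.2 kcal/mol away, inside the margin.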